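`C[Si](C)(C)c1cccc[n:9]1.[CH2:5]1[O:4][O:7]1`

Note to self, start from the drawing. A trimethylsilyl group sits on the ring carbon next to N9, and the rest of the pyridine ring carries no substituent. The other partner is a three-membered ring of one carbon and two oxygens, and its carbon bears only hydrogens. In that ring O4 is bonded to both O7 and C5.

The reaction as drawn: `C[Si](C)(C)c1cccc[n:9]1.[CH2:5]1[O:4][O:7]1>>C[Si](C)(C)c1cccc[n+:9]1[O-:4].[CH2:5]=[O:7]`

Reading the two sides, N9-O4 forms, O4-O7 breaks, O4-C5 breaks, and O7-C5 rises to a double bond.

As drawn, from left to right, this step is an oxidation of a pyridine at nitrogen to its N-oxide by a dioxirane.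

With no alkyl groups on its carbon, this dioxirane was mistaken by the forecaster for the most electrophilic of its family (it outranks the simple alkyl dioxiranes, but fluorinated ones can be more electrophilic still) and was expected to deliver a very reactive oxygen. The forecaster judged N9 a moderately good nucleophile. The three methyl groups in front of the lone pair were expected to raise the barrier somewhat. The silicon should help the nucleophile a little. The forecaster concluded that the reactive oxygen would outweigh the methyl groups.

For the energy of the whole step, the forecaster reasoned from the oxygen source and not from the pyridine. It expected the energy released to come from breaking the weak oxygen-oxygen bond, opening the ring and forming the carbon-oxygen double bond of formaldehyde. The new nitrogen-oxygen bond was thought to be respectable but not strong. The group next to N9 should slightly destabilize the product.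

Convention for everything below: unless something else is named, barriers are counted from the separated molecules and given in electronic energy, in the gas phase, at ωB97M-V/def2-TZVP//B3LYP-D3(BJ)/def2-SVP.

The calculation gives a 14.8 kcal/mol barrier in electronic energy above the separated molecules at ωB97M-V/def2-TZVP//B3LYP-D3(BJ)/def2-SVP in the gas phase. For the climb itself, the blind forecast of 14.0 kcal/mol for the barrier in electronic energy above the separated molecules at ωB97M-V/def2-TZVP//B3LYP-D3(BJ)/def2-SVP in the gas phase came out 0.8 kcal/mol too low, which counts as a hit.

Now through the kinds of energy, one at a time. With zero-point energy the step shows a 15.8 kcal/mol barrier in electronic energy with zero-point energy above the separated molecules at ωB97M-V/def2-TZVP//B3LYP-D3(BJ)/def2-SVP in the gas phase. Enthalpy comes next, with a 15.4 kcal/mol barrier in enthalpy above the separated molecules at ωB97M-V/def2-TZVP//B3LYP-D3(BJ)/def2-SVP in the gas phase. Harmonic free energy brings a 27.9 kcal/mol barrier in free energy (harmonic, 1 atm) above the separated molecules at ωB97M-V/def2-TZVP//B3LYP-D3(BJ)/def2-SVP in the gas phase.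

The treatment after Grimme places each vibration's entropy between that of a harmonic oscillator and that of a free rotor, closer to the rotor the softer the vibration, and it leaves zero-point energy and enthalpy harmonic.

That treatment yields a 28.2 kcal/mol barrier in free energy (low modes after Grimme, 1 atm) above the separated molecules at ωB97M-V/def2-TZVP//B3LYP-D3(BJ)/def2-SVP in the gas phase. At the other standard state the harmonic treatment comes to a 26.0 kcal/mol barrier in free energy (harmonic, 1 M) above the separated molecules at ωB97M-V/def2-TZVP//B3LYP-D3(BJ)/def2-SVP in the gas phase. The Grimme treatment there stands at a 26.3 kcal/mol barrier in free energy (low modes after Grimme, 1 M) above the separated molecules at ωB97M-V/def2-TZVP//B3LYP-D3(BJ)/def2-SVP in the gas phase.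

Last, where the step leads. The path closes with a reaction energy of -33.1 kcal/mol in electronic energy between the minima at the two ends of the path at ωB97M-V/def2-TZVP//B3LYP-D3(BJ)/def2-SVP in the gas phase. The geometry method gives a reaction energy of -39.8 kcal/mol in electronic energy between the minima at the two ends of the path at B3LYP-D3(BJ)/def2-SVP in the gas phase. The separated sides show a reaction energy of -33.6 kcal/mol in electronic energy between the separate, relaxed molecules of the two sides at ωB97M-V/def2-TZVP//B3LYP-D3(BJ)/def2-SVP in the gas phase.

The blind forecast of -60.0 kcal/mol for the reaction energy in electronic energy between the separate, relaxed molecules of the two sides at ωB97M-V/def2-TZVP//B3LYP-D3(BJ)/def2-SVP in the gas phase came out 26.4 kcal/mol too low.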